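`CCO[c:7]1nc[cH:2][n:8][n:6]1.Fc1ccccc1[C:4]#[CH:1]`

Two bonds have to be made, C7-C4 and C2-C1, and two have to be broken, C7-N6 and N8-C2, in the step `CCO[c:7]1nc[cH:2][n:8][n:6]1.Fc1ccccc1[C:4]#[CH:1]>>CCO[c:7]1nc[cH:2][cH:1][c:4]1-c1ccccc1F.[N:8]#[N:6]`. The ring of `CCO[c:7]1nc[cH:2][n:8][n:6]1` has six atoms, three of them nitrogen. C7 carries the ethoxy group and is bonded to N6; C2 carries a hydrogen and is bonded to N8; N6 and N8 are neighbours, and they leave as `[N:8]#[N:6]`. In `[CH:1]#[C:4]c1ccccc1F` the alkyne carbon C4 carries the fluorophenyl ring and C1 carries the terminal hydrogen. C4 ends up on C7 and C1 on C2, so the two alkyne carbons take the place of N6 and N8 in a new ring, and the fluorophenyl group stands next to the ethoxy group in `CCOc1ncccc1-c1ccccc1F`. The step drawn here, read from left to right, is a Diels-Alder reaction of a triazine or pyridazine with an alkyne in which dinitrogen leaves in the same kinetic step. From the saddle point the path followed at this level leads down to the aromatic ring and dinitrogen and passes the bicyclic adduct's geometry without stopping at a minimum.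

To follow the step along its path, two conventions are needed. Unless the sentence names something else, read every energy as electronic energy at B3LYP-D3(BJ)/def2-SVP in the gas phase and every barrier as measured from the complex of the two partners. Charges are IAO charges and bond orders are Wiberg bond orders in the IAO basis. The distances to watch are those between C7 and C4 and between C2 and C1, with the ring bonds C7-N6 and N8-C2 beside them. 1% of the way along the stretch of the path in which the bonds change, the electronic energy at B3LYP-D3(BJ)/def2-SVP in the gas phase lies 17.4 kcal/mol above the complex of the two partners; C7-C4 measures 2.67 Å (bond order 0.06), C2-C1 measures 2.29 Å (0.14), C7-N6 measures 1.36 Å (1.30), N8-C2 measures 1.35 Å (1.38).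

Where does the transition state lie? 17% of the stretch of the path in which the bonds change lies before the transition state.

How high does it stand? The calculation gives a barrier of 25.8 kcal/mol in electronic energy above the complex of the two partners at B3LYP-D3(BJ)/def2-SVP in the gas phase. Beside it stands a barrier of 29.9 kcal/mol in electronic energy above the complex of the two partners at ωB97M-V/def2-TZVP//B3LYP-D3(BJ)/def2-SVP in the gas phase.

How much of the bond change has been made at that saddle point? The four forming and breaking bonds have made 20% of their change in bond order at the transition state, on average: by that measure (under 40% early, over 60% late) it is early; where it lies on the way, in per cent of the stretch, is another measure.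

Which of the two new bonds has come further there, C2-C1 or C7-C4? C2-C1 is further along than C7-C4 at the transition state. C2 is the atom that trades N8 for C1. How does C2-C1 stand against N8-C2? C2-C1 is further along than N8-C2 at the transition state. C7 trades N6 for C4 on the other side of the ring. How does C7-N6 stand against C2-C1? At the transition state, C7-N6 is less advanced than C2-C1.

Do the bonds change together or one after the other? Along the path C2-C1 changes before C7-C4, and along the path C7-C4 changes before N8-C2. The bonds that break form the remaining pair: along the path N8-C2 and C7-N6 change together. Each new bond has its own place: C2-C1 reaches half of its change at 24% of the stretch of the path in which the bonds change, and C7-C4 reaches half of its change at 41% of that stretch. For the two bonds that break, N8-C2 reaches half of its change at 68% of that stretch, and C7-N6 reaches half of its change at 70% of that stretch. The path runs in two stages through a single transition state, with no minimum between them.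

The ring bonds C7-N6 and N8-C2 now come into view once more, with the new bonds C7-C4 and C2-C1 beside them. 99% of the way along the stretch of the path in which the bonds change, the electronic energy at B3LYP-D3(BJ)/def2-SVP in the gas phase lies 47.6 kcal/mol below the complex of the two partners; C7-C4 measures 1.43 Å (bond order 1.22), C2-C1 measures 1.41 Å (1.35), C7-N6 measures 2.17 Å (0.12), N8-C2 measures 2.27 Å (0.11). From the point at 99% of that stretch the energy has 44.3 kcal/mol yet to fall to the minimum at the product end of the path. The whole step has a reaction energy that comes to -91.9 kcal/mol in electronic energy between the minima at the two ends of the path at B3LYP-D3(BJ)/def2-SVP in the gas phase.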